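The forecaster had the drawn structures, the list of bonds that change, and the method to be used. It had no energy, no length and no geometry of the saddle point. The reactant is `[H]/N=C/CCNN`, and the labelled reaction is `[H]/[N:6]=[CH:8]/C[CH2:1][NH:3][NH2:7]>>C1[CH:8]([NH2:6])[CH2:1]1.[H]/[N:7]=[N:3]\[H]`.

What do the drawings alone say? A chain carries an imine at one end and a hydrazine unit at the other. C1-N3 breaks, and the two nitrogen atoms leave as `[H]/[N:7]=[N:3]\[H]`. C1-C8 forms, so a small carbon ring closes in `[NH2:6][CH:8]1C[CH2:1]1`. The hydrogen H7 changes its place: N7-H7 breaks and N6-H7 forms. The reacting atoms stand in a ring of six.

How high would the barrier be? The forecaster reasoned that the new carbon ring would already cost something at the saddle point, since C1 would have to bend toward C8 while still held by N3. The forecaster thought that the departure of a neutral two-nitrogen molecule should pull the reaction forward and offset some of that cost. It reasoned that cleaving two single bonds in an awkward arrangement would still demand a price, and it guessed the barrier from that balance.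

What lengths would the saddle point have? The forecaster expected the bond from C1 to N3 to be stretched partway toward cleavage. The forecaster expected the new carbon-carbon contact to be still long, since it thought that ring closure would trail the cleavage slightly.

Where on the path would the saddle point lie? The forecaster pictured all the changes at a middle stage and so expected a central transition state.

Now the geometry of the saddle point. The calculation gives lengths of 2.32 Å for C1-C8 and 1.09 Å for N6-H7 and 2.31 Å for C1-N3 and 1.65 Å for N7-H7 at the transition state. For reference, the calculation has C1-N3 measuring 1.45 Å at the reactant end of the path and N7-H7 measuring 1.02 Å. On the other side it has C1-C8 measuring 1.52 Å at the product end of the path and N6-H7 measuring 1.02 Å.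

How far has each bond come? A word on the quantities: the bond orders are of Wiberg's kind, in the IAO basis and the charges are IAO charges, at B3LYP-D3(BJ)/def2-SVP. By the calculation, C1-N3 has made 65% of its change in bond order at the transition state, and C1-C8 has made 24% of its change in bond order. For the hydrogen, N7-H7 has made 80% of its change in bond order, and N6-H7 has made 77% of its change in bond order. Over all of them, the four forming and breaking bonds have made 61% of their change in bond order on average.

In what sequence do the bonds move? By the calculation, along the path the bonds change in one stage. Within it, along the path N7-H7 and N6-H7 change together, and along the path C1-C8 lags behind C1-N3.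

What happens to the carbon atom that changes partners? The calculation puts -0.13 e on C1 at the reactant end of the path and -0.42 e on C1 at the transition state.

What moves in the mode that crosses the saddle? The calculation finds a single imaginary frequency of 313i cm-1. In that motion N7-H7 makes up 47% of the stretching of the four forming and breaking bonds in the imaginary mode, and C1-N3 makes up 40% of the stretching of the four forming and breaking bonds in the imaginary mode.

Now the energies, with their convention: energies are given in electronic energy at M06-2X/def2-TZVP//B3LYP-D3(BJ)/def2-SVP in the gas phase, unless something else is named, and a barrier is counted from the minimum at the reactant end of the path. The calculation gives a barrier of 81.8 kcal/mol in electronic energy above the minimum at the reactant end of the path at M06-2X/def2-TZVP//B3LYP-D3(BJ)/def2-SVP in the gas phase. Across the methods, the same saddle point gives a barrier in electronic energy above the minimum at the reactant end of the path in the gas phase of 72.1 kcal/mol at B3LYP-D3(BJ)/def2-SVP, 81.5 kcal/mol at ωB97M-V/def2-TZVP and 81.8 kcal/mol at M06-2X/def2-TZVP. For the step as a whole it gives a reaction energy of 32.9 kcal/mol in electronic energy between the minima at the two ends of the path at M06-2X/def2-TZVP//B3LYP-D3(BJ)/def2-SVP in the gas phase.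

The guesses can then be taken one at a time. On the height of the climb, the blind forecast of 48.0 kcal/mol for the barrier in electronic energy above the minimum at the reactant end of the path at M06-2X/def2-TZVP//B3LYP-D3(BJ)/def2-SVP in the gas phase came out 33.8 kcal/mol too low. On the closing ring bond, the blind forecast of 2.25 Å for C1-C8 at the transition state came out 0.07 Å too short, which counts as a hit. On the bond to the leaving fragment, the forecast of 2.05 Å for C1-N3 came out 0.26 Å too short. On the place of the saddle point along the path, the blind forecast that the transition state would be central does not hold: the saddle point is late.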